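Student: Here is the step `C[C:8](=[O:2])/[C:5](C(F)(F)F)=[C:7](/C)[CH3:9]>>C/[C:8]([OH:2])=[C:5](\C(F)(F)F)[C:7](C)=[CH2:9]`: how high is its barrier, and how far does that number depend on the level of theory?

Tutor: Start with the bonds: H9-O2 has to form and H9-C9 has to break. H9 starts on the methyl carbon C9 and ends on the carbonyl oxygen O2. Now read along the chain between those two atoms, from C9 through C7 and C5 to C8. C9-C7 rises to a double bond, C7-C5 drops to a single bond, C5-C8 rises to a double bond and C8-O2 drops to a single bond. The trifluoromethyl group stays on C5 throughout. The step drawn here, read from left to right, is a [1,5] sigmatropic shift of hydrogen from a methyl group, cis to the carbonyl group, to the oxygen of an enone or enal, giving a dienol.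

The saddle point and the minima on both sides were optimised at B3LYP-D3(BJ)/def2-SVP. Each other level is a single point on those structures. So two questions are open. What does B3LYP/def2-SVP do to the barrier? And what does PBE0-D3(BJ)/def2-TZVP do to it?

Here the level is B3LYP-D3(BJ)/def2-SVP in the gas phase, energies are told in electronic energy and a barrier is measured from the reactant at its lowest located minimum, save where something else is named.

Take the level with the same basis set to begin with. With B3LYP-D3(BJ)/def2-SVP as the reference, B3LYP/def2-SVP//B3LYP-D3(BJ)/def2-SVP moves the barrier, counted from the reactant at its lowest located minimum, by no more than 0.2 kcal/mol, in electronic energy in the gas phase: the two values count as about the same. Next comes the level with another functional and another basis set. With B3LYP-D3(BJ)/def2-SVP as the reference, PBE0-D3(BJ)/def2-TZVP//B3LYP-D3(BJ)/def2-SVP moves the barrier, counted from the reactant at its lowest located minimum, by no more than 0.6 kcal/mol, in electronic energy in the gas phase: the two values count as about the same.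

Now for the barriers themselves. The reference value is a 22.6 kcal/mol barrier above the reactant at its lowest located minimum, in electronic energy at B3LYP-D3(BJ)/def2-SVP in the gas phase. The first single point returns a 22.8 kcal/mol barrier above the reactant at its lowest located minimum, in electronic energy at B3LYP/def2-SVP//B3LYP-D3(BJ)/def2-SVP in the gas phase. The second single point yields a 22.0 kcal/mol barrier above the reactant at its lowest located minimum, in electronic energy at PBE0-D3(BJ)/def2-TZVP//B3LYP-D3(BJ)/def2-SVP in the gas phase.

What about the other end of the path, the product `C=C(C)/C(=C(/C)O)C(F)(F)F`? At the reference level, the calculation arrives at a 6.6 kcal/mol reaction energy between the reactant and the product, each at its lowest located minimum, in electronic energy at B3LYP-D3(BJ)/def2-SVP in the gas phase. From the first single point comes a 7.0 kcal/mol reaction energy between the reactant and the product, each at its lowest located minimum, in electronic energy at B3LYP/def2-SVP//B3LYP-D3(BJ)/def2-SVP in the gas phase. The second single point returns a 5.3 kcal/mol reaction energy between the reactant and the product, each at its lowest located minimum, in electronic energy at PBE0-D3(BJ)/def2-TZVP//B3LYP-D3(BJ)/def2-SVP in the gas phase.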